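Question: in the step `c1[nH]c[c-:4][n+:9]1[CH3:3]>>c1[nH]c[c:4]([CH3:3])[n:9]1`, which bonds change, what does the saddle point look like, and how high is the barrier in each direction?

The bonds change within a ring of three atoms: the methyl carbon C3, the ring nitrogen N9 and the ring carbon C4. In the reactant `[CH3:3][n+:9]1[c-:4]c[nH]c1` the methyl group sits on N9, which is drawn with a positive formal charge, and the neighbouring ring atom C4 is drawn with a negative formal charge and bears no hydrogen. N9 and C4 are bonded to each other in the five-membered ring on both sides of the equation. In the product `[CH3:3][c:4]1c[nH]c[n:9]1` the methyl group sits on C4 and both formal charges are gone. Two bonds therefore change: C3-N9 breaks, and C3-C4 forms. The second ring nitrogen keeps its hydrogen and takes no part.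

What remains open is geometry and energy. How far is the methyl carbon from each of its two partners at the saddle point? What has become of the drawn charges there? How high is the barrier?

For the distances, the reference values come from the two sides: the calculation gives a C3-N9 distance of 1.46 Å in the reactant as the data set optimised it, and a C3-C4 distance of 1.50 Å in the product as the data set optimised it. At the saddle point it gives C3-N9 at 1.83 Å and C3-C4 at 2.02 Å at the transition state.

For the bonding, bond orders are Wiberg bond orders in the IAO basis and charges are IAO charges, at B3LYP-D3(BJ)/def2-SVP on the data set's geometries. The methyl carbon at the saddle point shows a C3-N9 bond order of 0.52 at the transition state and a C3-C4 bond order of 0.42. Measured as shares of the change, C3-N9 stands at 48% of its change in bond order, and C3-C4 stands at 40% of its change in bond order. On the position of the saddle point between the two sides, the calculation finds that on average the two forming and breaking bonds stand at 44% of their change in bond order, and the transition state is central.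

Do the drawn formal charges show up in the computed ones? For the ring carbon the calculation gives -0.37 e on C4 in the reactant as the data set optimised it and, for the nitrogen, -0.03 e on N9. At the saddle point it gives -0.24 e on C4 at the transition state and -0.24 e on N9. The methyl carbon carries -0.27 e on C3 in the reactant as the data set optimised it, and the calculation puts -0.24 e on C3 at the transition state.

Now the energies, with the convention stated once: what follows is electronic energy at B97-D3/def2-mSVP in the gas phase wherever nothing else is named, with each barrier counted from the reactant as the data set optimised it. The energies at B97-D3/def2-mSVP are those of the data set of Grambow, Pattanaik and Green; the set checked that the motion of the imaginary mode fits the bonds that change and reports no path followed down from the saddle point; bond orders, charges and any energy named at B3LYP-D3(BJ)/def2-SVP are ours, on the data set's geometries. The data set lists this step in the opposite direction: the side told here as the reactant is the one that it lists as the product, and the barrier told here is counted from the data set's own energies of the saddle point and of that side. For the shift of the methyl group from N9 to C4 the calculation gives a barrier of 57.0 kcal/mol in electronic energy at B97-D3/def2-mSVP in the gas phase (above the reactant as the data set optimised it). How do the two sides compare? The calculation gives a reaction energy in electronic energy at B97-D3/def2-mSVP in the gas phase (between the two sides as the data set optimised them) that comes to -51.0 kcal/mol. For the way back, from C4 to N9, it gives a 108.0 kcal/mol reverse barrier in electronic energy at B97-D3/def2-mSVP in the gas phase (above the product as the data set optimised it).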